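The bonds that have to be made and broken carry their atom labels in the reaction as drawn: `COC(=O)[C:8](Cl)=[CH2:1].FC(F)(F)[C:9](=[O:3])[O:4][OH:2]>>COC(=O)[C@@:8]1(Cl)[CH2:1][O:2]1.FC(F)(F)[C:9]([OH:3])=[O:4]`. The step drawn here, read from left to right, is an epoxidation of an alkene by a peracid (the Prilezhaev reaction). The alkene, `[CH2:1]=[C:8](Cl)C(=O)OC`, is a methyl acrylate with a chlorine atom on its substituted alkene carbon. Its double bond joins C1, a methylene end with two hydrogens, to C8, which bears the chlorine atom and the methyl ester group and has no hydrogen of its own. The peracid, `[O:3]=[C:9]([O:4][OH:2])C(F)(F)F`, is trifluoroperacetic acid. Its carbon C9 bears the trifluoromethyl group, a doubly bonded oxygen O3 and a singly bonded oxygen O4. O4 is linked through the peroxide bond O2-O4 to O2, and O2 carries the acidic hydrogen H2. Three bonds form in this step: C1-O2, C8-O2 and H2-O3. Two bonds break: O2-O4 and O2-H2. The oxygen atom O2 thus passes from the peracid to the alkene, while H2 passes from O2 to O3 within the acid fragment. C1-C8 drops to a single bond. In the carboxyl unit, C9-O3 drops to a single bond and O4-C9 rises to a double bond. New in `COC(=O)[C@@:8]1(Cl)[CH2:1][O:2]1` is a three-membered epoxide ring of C1, C8 and O2, with C8 drawn in one defined configuration and still bearing the chlorine atom and the ester group. The second product, `O=C(O)C(F)(F)F`, is trifluoroacetic acid. Both barriers are electronic energies in the gas phase, counted from the separated molecules, on geometries from B3LYP-D3(BJ)/def2-SVP. Between B3LYP-D3(BJ)/def2-SVP and ωB97M-V/def2-TZVP this step's barrier moves by +12.5 kcal/mol: from 11.0 kcal/mol to 23.5 kcal/mol. Over 149 steps of the class, computed alike, that change has a median of +12.4 kcal/mol; its middle eight tenths run from +10.9 kcal/mol to +13.4 kcal/mol: this step lies inside that span. The barrier at B3LYP-D3(BJ)/def2-SVP with the class's median added came within 1.5 kcal/mol of the barrier at ωB97M-V/def2-TZVP in eight of ten or more of these steps: allow for as much on a next step of the class. This step's own sum, 23.4 kcal/mol, misses its barrier at ωB97M-V/def2-TZVP by 0.1 kcal/mol: within the allowance.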